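The forecaster could see the structures of the two reacting molecules, the bonds that change, the level of theory, the medium and the question asked; it could see no number of the calculation. The reaction as drawn is `C1CC1[NH2+:9][BH3-:3].C[N:1]=[CH2:4]>>C1CC1[NH:9][BH2:3].C[NH:1][CH3:4]`. The step drawn here, read from left to right, is a transfer of two hydrogens from an amine borane to an imine. Partner A is `[BH3-:3][NH2+:9]C1CC1`, which bears N9, B3, H3 and H9, and partner B is `[CH2:4]=[N:1]C`, which bears N1 and C4. In partner A, N9 carries a cyclopropyl group, H9 and B3, and B3 carries H3, with a formal positive charge on N9 and a formal negative charge on B3. In partner B, N1 carries a methyl group and is doubly bonded to C4. H9 must leave N9 for N1, and H3 must leave B3 for C4. The bonds H9-N1 and H3-C4 form, H9-N9 and B3-H3 break, and C4-N1 drops to a single bond.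

The forecaster pictured H3 moving as a hydride to C4 and H9 moving as a proton to N1. It judged the hydride transfer to be the electronically demanding event and expected it to run ahead of the proton transfer. At the transition state H3 should stand roughly midway between B3 and C4. H9 should have moved only slightly from N9. The forecaster reasoned that a strongly exothermic step with the proton barely started should place the transition state on the early side of the path. The barrier height should depend on a polar, well-matched cycle of atoms and on the need to break a reasonably strong B3-H3 bond. From these two points the forecaster inferred a value for the barrier above the encounter complex.

Energies are given in electronic energy at ωB97M-V/def2-TZVP//B3LYP-D3(BJ)/def2-SVP in the gas phase and a barrier is counted from the complex of the two partners, unless something else is named. Starting from the separated molecules, the calculation gives a barrier that comes to 4.5 kcal/mol above the separated molecules, in electronic energy at B3LYP-D3(BJ)/def2-SVP in the gas phase. The second figure for the climb is a barrier that comes to 23.2 kcal/mol above the complex of the two partners, in electronic energy at ωB97M-V/def2-TZVP//B3LYP-D3(BJ)/def2-SVP in the gas phase. The blind forecast of 20.0 kcal/mol for the barrier in electronic energy above the complex of the two partners at ωB97M-V/def2-TZVP//B3LYP-D3(BJ)/def2-SVP in the gas phase proved 3.2 kcal/mol too low. The energy balance of the step is a reaction energy that comes to -22.6 kcal/mol between the minima at the two ends of the path, in electronic energy at ωB97M-V/def2-TZVP//B3LYP-D3(BJ)/def2-SVP in the gas phase.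

What does the climb demand of each partner? The electronic distortion energy of partner A at B3LYP-D3(BJ)/def2-SVP in the gas phase, 26.5 kcal/mol, is larger than that of partner B, 9.5 kcal/mol. The distorted partners meet with an electronic interaction energy of -31.4 kcal/mol between the two distorted partners at the transition state at B3LYP-D3(BJ)/def2-SVP in the gas phase. How do the frontier orbitals of the two partners line up? The gap from the HOMO of partner A to the LUMO of partner B at B3LYP-D3(BJ)/def2-SVP, 7.0 eV, is smaller than the gap from the HOMO of partner B to the LUMO of partner A at B3LYP-D3(BJ)/def2-SVP, 7.5 eV.

Now the geometry of the saddle point, on a path with this overall form: the path runs in one stage. On the carbon side, the optimised structure has an H3-C4 distance of 1.51 Å at the transition state. The forecast of 1.45 Å for H3-C4 proved 0.06 Å too short, which counts as a hit. On the nitrogen side, H9 starts from an H9-N9 distance of 1.04 Å at the reactant end of the path and reaches an H9-N9 distance of 1.23 Å at the transition state. The forecast of 1.12 Å for H9-N9 proved 0.11 Å too short.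

How far has each bond come at that point? Bond orders are Wiberg bond orders in the IAO basis and charges are IAO charges, at B3LYP-D3(BJ)/def2-SVP. The two bonds to the incoming hydrogens show H9-N1 with a bond order of 0.39 at the transition state and H3-C4 with a bond order of 0.35. Along the path H9-N1 and H3-C4 change together. On the side of partner A, the bond order of H9-N9 at the transition state, 0.51, is smaller than that of B3-H3, 0.59. The charges of the boron and the imine nitrogen start at B3 with a charge of -0.36 e at the reactant end of the path and N1 with a charge of -0.24 e. At the saddle point they stand at B3 with a charge of -0.23 e at the transition state and N1 with a charge of -0.37 e. In terms of progress, H9-N1 stands at 35% of its change in bond order, and H3-C4 stands at 37% of its change in bond order. For the two bonds that break, H9-N9 stands at 36% of its change in bond order, and B3-H3 stands at 40% of its change in bond order. On average the four forming and breaking bonds stand at 37% of their change in bond order. The blind forecast that the transition state would be early holds: the saddle point is early.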